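Notes to self on `C#[CH:9].C[CH:2](C)[C:8](N)=O>>C[CH2:2]C.C#[C:9][C:8](N)=O`.

First thought of the forecaster on seeing these structures: an uncatalysed exchange that breaks a carbon-carbon single bond should be very costly.

Reading the drawing: C9 is the alkyne carbon that carries H9, C2 is the carbon with the two methyl groups, and C8 is the carbonyl carbon of the amide, bonded to C2. C9-H9 breaks and C2-C8 breaks; C2-H9 forms and C8-C9 forms. At the transition state the reacting atoms form a ring of four atoms.

The forecaster reasoned that C9-H9 should be strong because C9 is linearly hybridised. It judged that C8-C9 should be quite strong and that C2-H9 would be an ordinary alkane bond, so the overall change should be close to thermoneutral. A four-centre arrangement with a poorly directed bridging hydrogen should stay very costly too. The forecaster inferred a figure for the barrier from these costs. The forecaster reasoned that a thermoneutral step should put the transition state near the middle of the path. It expected H9 to be shared between C9 and C2, with C9-H9 shorter than C2-H9.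

Now the calculation. There, partner A is `C#[CH:9]`, which bears H9 and C9, and partner B is `C[CH:2](C)[C:8](N)=O`, which bears C2 and C8. In the computed profile the path runs in one stage, through a saddle point with a single imaginary frequency of 1240i cm-1. Of the stretching of the four forming and breaking bonds in the imaginary mode, C9-H9 makes up 53%; of the stretching of the four forming and breaking bonds in the imaginary mode, C2-H9 makes up 44%.

Start with the bond that H9 leaves. Partner A opens with a C9-H9 distance of 1.09 Å at the reactant end of the path, and the saddle point has a C9-H9 distance of 1.66 Å at the transition state. The forecast of 1.35 Å for C9-H9 is 0.31 Å shorter than the calculated value.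

The bond that H9 moves to ends with a C2-H9 distance of 1.10 Å at the product end of the path, and the saddle point has a C2-H9 distance of 1.31 Å at the transition state. The forecast of 1.45 Å for C2-H9 is 0.14 Å longer than the calculated value.

Next, the heavy atoms. Partner B opens with a C2-C8 distance of 1.53 Å at the reactant end of the path, and the saddle point has a C2-C8 distance of 2.06 Å at the transition state. The new carbon-carbon bond stands at a C8-C9 distance of 2.23 Å, against a C8-C9 distance of 1.47 Å at the product end of the path.

Now bond orders; by bond order is meant the Wiberg bond order in the IAO basis, by charge the IAO charge, at B3LYP-D3(BJ)/def2-SVP. C9-H9 has covered 79% of the way to its product bond order at the transition state, and C2-H9 has covered 39% of the way to its product bond order. C2-C8 has covered 68% of the way to its product bond order, and C8-C9 has covered 22% of the way to its product bond order. Along the path C8-C9 lags behind C9-H9. On average the four forming and breaking bonds stand at 52% of their change in bond order at the transition state. The blind forecast that the transition state would be central holds: the saddle point is central.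

Charge next. Partner A opens with a charge of -0.20 e on C9 at the reactant end of the path, and the saddle point has a charge of -0.41 e on C9 at the transition state. Partner A has taken up 0.28 e of charge at the transition state, and partner B has given up 0.28 e of charge at the transition state. On the frontier orbitals, the gap from the HOMO of partner B to the LUMO of partner A at B3LYP-D3(BJ)/def2-SVP, 7.7 eV, is smaller than the gap from the HOMO of partner A to the LUMO of partner B at B3LYP-D3(BJ)/def2-SVP, 8.8 eV.

Now energies; the level is ωB97M-V/def2-TZVP//B3LYP-D3(BJ)/def2-SVP in the gas phase and the energies are given in electronic energy, unless something else is named; a barrier is counted from the separated molecules. Comparing the two sides, there is a 2.0 kcal/mol reaction energy in electronic energy between the separate, relaxed molecules of the two sides at ωB97M-V/def2-TZVP//B3LYP-D3(BJ)/def2-SVP in the gas phase. On the cost of reshaping the partners, the electronic distortion energy of partner B at B3LYP-D3(BJ)/def2-SVP in the gas phase, 46.2 kcal/mol, is smaller than that of partner A, 62.3 kcal/mol. The 62.3 kcal/mol of electronic energy to distort partner A, the 46.2 kcal/mol of electronic energy to distort partner B and the electronic interaction energy of -18.6 kcal/mol between them add up to the barrier of 89.9 kcal/mol in electronic energy above the separated molecules at B3LYP-D3(BJ)/def2-SVP in the gas phase. As for the climb itself, the barrier in electronic energy above the separated molecules in the gas phase, always with the saddle point and the minima on both sides as optimised at B3LYP-D3(BJ)/def2-SVP, comes to 89.9 kcal/mol at B3LYP-D3(BJ)/def2-SVP, 95.6 kcal/mol at M06-2X/def2-TZVP and 95.7 kcal/mol at ωB97M-V/def2-TZVP. The blind forecast of 76.0 kcal/mol for the barrier in electronic energy above the separated molecules at ωB97M-V/def2-TZVP//B3LYP-D3(BJ)/def2-SVP in the gas phase lies 19.7 kcal/mol under the calculated value.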